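Which bonds have to be made and broken in `C[N+:8]([C-:9](c1ccco1)[CH:7]=[CH2:2])=[CH2:3]>>C[N:8]1[C:9](c2ccco2)=[CH:7][CH2:2][CH2:3]1`?

The bond to be made is C3-C2, and no pair of atoms comes apart anywhere in the step. As drawn, from left to right, this step is a 1,5-electrocyclisation of a C-vinyl azomethine ylide. On the left stands an open-chain ylide. Its nitrogen, N8, has a formal positive charge, bears a methyl group, is double-bonded to the methylene end C3 and is singly bonded to C9, which has the formal negative charge. C9 bears a furan ring, attached through the furan carbon next to the ring oxygen, and also the vinyl group, whose inner carbon is C7, with one hydrogen, and whose outer end is the methylene carbon C2. C3 and C2, the two ends of the new bond, each carry two hydrogens and no other group. On the right stands a neutral molecule with a five-membered ring of N8, C9, C7, C2 and C3, closed by C3-C2. N8-C3 drops to a single bond. C7-C2 drops to a single bond as well. C9-C7 rises to a double bond, and it lies inside the ring, with the furan ring on C9.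

The geometries come from B3LYP-D3(BJ)/def2-SVP and stay the same at both levels; by reaction energy is meant the difference between the reactant and the product, each at its lowest located minimum; the energies are electronic, in the gas phase. This step's reaction energy reads -39.4 kcal/mol at M06-2X/def2-TZVP and -43.8 kcal/mol at ωB97M-V/def2-TZVP, a shift of -4.4 kcal/mol. In this class, with 124 steps counted, the shift has its median at -3.5 kcal/mol; -4.4 kcal/mol to -2.1 kcal/mol holds eight of ten; this step, one of those counted, lies at the lower end of that span. Given a further step of the class, the estimate of the reaction energy at ωB97M-V/def2-TZVP is the value at M06-2X/def2-TZVP less 3.5 kcal/mol, usually to within 1.4 kcal/mol (how far the span above reaches from its median); the margin tells how well the one level can stand in for the other in this class, not how accurate either is. For this step the rule yields -39.4 kcal/mol less 3.5 kcal/mol, that is -42.9 kcal/mol; the calculation at ωB97M-V/def2-TZVP has -43.8 kcal/mol; the difference, 0.9 kcal/mol, is inside the margin.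

How often such an estimate holds was counted on some computed cases of the class; for further cases it may hold less often.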